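On the reactant `N/[C:9](=N/[CH:7]=[CH2:3])[NH:1]N`, with N1-C9 breaking, which atom takes up N1: C3 or C7?

Let us read the molecule off the board. C9 carries three nitrogens: an amino group, N1 of the hydrazino group, and an imine nitrogen joined to C9 by the double bond. That imine nitrogen carries the vinyl group, with C7 bonded to it and C3 as the terminal methylene.

Two channels are on the board. Here is what they share. In both, N1-C9 breaks and N1 forms a new bond to a carbon of the vinyl group. In both, the amino group stays on C9 and the nitrogen-nitrogen bond of the hydrazino group stays intact. In both, the reacting atoms at the saddle point form a ring of four atoms.

Channel 1 is drawn as `N/[C:9](=N/[CH:7]=[CH2:3])[NH:1]N>>N[C:9]1=N[CH:7]1[CH2:3][NH:1]N`. Here N1-C3 forms, C9-C7 forms, N1-C9 breaks, and C7-C3 drops to a single bond. In the product C9, C7 and the imine nitrogen close a ring of three atoms, and C3 is bonded to N1. Two bonds form and one breaks, and the product side is one molecule.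

Channel 2 is drawn as `C=[CH:7]/[N:5]=[C:9](/N)[NH:1]N>>N[C:9]#[N:5].C=[CH:7][NH:1]N`. The imine nitrogen carries the label N5 in this drawing. Here N1-C7 forms, C7-N5 breaks and N1-C9 breaks, while C9-N5, drawn double in the reactant, is drawn triple in the product. One bond forms and two break. In the reactant the vinyl group stands on N5; in the products it stands on N1. The product side holds two molecules: `[N:5]#[C:9]N`, with C9 and N5, and `C=[CH:7][NH:1]N`, with C7 bonded to N1.

One definition goes on the board here: the bond orders are of Wiberg's kind, in the IAO basis, at B3LYP-D3(BJ)/def2-SVP on the data set's geometries. The fork gives us three questions. How long are the changing bonds at each saddle point? How far have they come? How high does each barrier stand?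

Take channel 1. The ring at its saddle point holds N1, C9, C7 and C3. The calculation finds 1.66 Å for C9-C7 and 1.97 Å for N1-C3 and 1.68 Å for N1-C9 at the transition state of channel 1. Of the two bonds at N1: N1-C9 at the transition state of channel 1, 1.68 Å, is shorter than N1-C3, 1.97 Å. How far have these bonds come? On average the three forming and breaking bonds stand at 49% of their change in bond order at the transition state of channel 1.

Now channel 2. The ring at its saddle point holds N1, C9, N5 and C7. The optimised structure has 1.64 Å for N1-C7 and 1.88 Å for C7-N5 and 1.50 Å for N1-C9 at the transition state of channel 2. Of the two bonds at C7: N1-C7 at the transition state of channel 2, 1.64 Å, is shorter than C7-N5, 1.88 Å. How far have these bonds come? On average the three forming and breaking bonds stand at 48% of their change in bond order at the transition state of channel 2. How does N1-C9 stand beside its two partners in this ring? At the transition state of channel 2, N1-C9 is less advanced than N1-C7, and at the transition state of channel 2, C7-N5 is further along than N1-C9.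

Where do the two saddle points stand between reactant and products? The transition state is central in both channels.

Now the heights. Energies are given in electronic energy at B3LYP-D3/TZVP in the gas phase, unless something else is named, and a barrier is counted from the reactant as the data set optimised it on its own. The energies are the RGD1 data set's own, at B3LYP-D3/TZVP; the set assigned each saddle point to its reaction with a trained classifier and reports no path followed from any of them at a DFT level; bond orders and charges are ours, at B3LYP-D3(BJ)/def2-SVP on the data set's geometries. The barriers go on the board beside the two rings: going from channel 1 to channel 2 lowers the barrier in electronic energy at B3LYP-D3/TZVP in the gas phase (above the reactant as the data set optimised it on its own) by 17.2 kcal/mol, from 98.4 kcal/mol to 81.2 kcal/mol. Channel 2 has the lower barrier of the two channels told here. The product sides get a line of their own: the reaction energy in electronic energy at B3LYP-D3/TZVP in the gas phase (between the molecules of the two sides, each as the data set optimised it on its own) on channel 1, 31.7 kcal/mol, is higher than that on channel 2, 21.7 kcal/mol.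

In what do the two saddle points differ? We take it one question at a time. How evenly do the three bonds change in each? The synchronicity at the transition state of channel 1, 0.89, is larger than that at the transition state of channel 2, 0.78. And N1-C9, the bond that breaks in both channels? N1-C9 at the transition state of channel 2, 1.50 Å, is shorter than that bond at the transition state of channel 1, 1.68 Å.

Does the N1-C9 distance at the transition state go along with the barrier here?

In this pair the lower barrier in electronic energy at B3LYP-D3/TZVP in the gas phase goes with the shorter N1-C9 distance at the transition state.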